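Which bonds have to be made and broken, between which labelled atoms, in the step `CC(C)(C)[N:9]=[N+:6]=[N-:8].NC(=O)[CH:4]=[CH2:1]>>CC(C)(C)[N:9]1[N:6]=[N:8][C@H:4](C(N)=O)[CH2:1]1`?

As drawn, from left to right, this step is a 1,3-dipolar cycloaddition of an azide to an alkene.

N9-C1 and N8-C4 are the two bonds to be made, and each is new on the product side. No pair of atoms bonded on the left is parted on the right: N9-N6 drops to a single bond, and C1-C4 drops to a single bond. The left side holds two molecules. One is the azide `CC(C)(C)[N:9]=[N+:6]=[N-:8]`, a chain of three nitrogens in which N6 bears a formal positive charge, N8 bears a formal negative charge and has no substituent, and N9 carries a carbon with three methyl groups. The other is the alkene `[CH2:1]=[CH:4]C(N)=O`, with an amide group on C4 and a methylene end at C1. The right side holds one molecule, `CC(C)(C)[N:9]1[CH2:1][C@@H:4](C(N)=O)[N:8]=[N:6]1`, whose ring has five atoms, three nitrogens and two carbons. That ring runs N9, N6, N8, C4, C1. No atom of this molecule bears a formal charge. C4 has one hydrogen in the product and is drawn as a stereocentre of a single configuration.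

One set of geometries, optimised at B3LYP-D3(BJ)/def2-SVP, serves both levels; each reaction energy is taken between the separate, relaxed molecules of the two sides; all energies are electronic energies in the gas phase. From B3LYP/def2-SVP to B3LYP-D3(BJ)/def2-SVP this step's reaction energy goes from -22.8 kcal/mol to -29.8 kcal/mol: the reaction energy shifts by -7.0 kcal/mol. Among the 636 steps counted for this class, the same change of level shifts the reaction energy by -7.5 kcal/mol in the median, by -9.2 kcal/mol to -6.0 kcal/mol in eight of ten; this step is among those counted and lies inside that span. For a further step in this class, the reaction energy at B3LYP-D3(BJ)/def2-SVP is estimated as the one at B3LYP/def2-SVP less 7.5 kcal/mol; 1.7 kcal/mol is the margin, as far as that span reaches from the median; the margin tells how well the one level can stand in for the other in this class, not how accurate either is. On this step: -22.8 kcal/mol less 7.5 kcal/mol gives -30.3 kcal/mol; at B3LYP-D3(BJ)/def2-SVP the calculation gives -29.8 kcal/mol; the two values lie 0.5 kcal/mol apart, inside the margin.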